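The question is how high the barrier of `COC(=O)[CH:2]=[N+:1]=[N-:8].COC(C[C:3]#[CH:9])OC>>COC(=O)[C@H:2]1[N:1]=[N:8][C:3](CC(OC)OC)=[CH:9]1` lies and what the transition state of this step looks like.

On seeing the structures, the forecaster reasoned that the ester group on C2 would draw electron density from the dipole and lower its frontier orbitals. The step drawn here, read from left to right, is a 1,3-dipolar cycloaddition of a diazo compound to an alkyne. Partner A is `COC(=O)[CH:2]=[N+:1]=[N-:8]`, which bears N1, C2 and N8, and partner B is `[CH:9]#[C:3]CC(OC)OC`, which bears C3 and C9.

In partner A the chain runs from C2 through N1 to N8, and C2 carries a hydrogen and the ester group. In partner B the triple bond joins C3 and C9. C9 carries a hydrogen, and C3 carries a methylene group that leads on to a carbon with two methoxy groups. The drawn product is a ring of five atoms, closed through C2, N1, N8, C3 and C9. C2-C9 and N8-C3 form, C2-N1 drops to a single bond, and C9-C3 is drawn as a double bond in the product.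

The forecaster judged the side chain on C3 to be essentially a neutral alkyl substituent. It reasoned that the alkyne would be only weakly activated. The forecaster judged the barrier from that pairing: a dipole activated on one partner only and a plain alkyl alkyne. The forecaster assumed that the s-trans arrangement of the ester group would give a representative barrier.

For the geometry, the forecaster reasoned that C2 would have the larger orbital coefficient and that the unsubstituted carbon C9 would be the more open site. It concluded that C2-C9 should be the shorter of the two forming distances. N8-C3, running to the substituted alkyne carbon, was expected to stay clearly longer. Both distances should remain long beside the final bonds, and the alkyne should remain close to linear. For a step expected to release energy, the forecaster concluded that the transition state would be early.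

For the calculation, unless the sentence names something else, read every energy as electronic energy at ωB97M-V/def2-TZVP on geometries from B3LYP-D3(BJ)/def2-SVP in the gas phase and every barrier as measured from the separated molecules. The calculation gives a barrier of 19.5 kcal/mol in electronic energy above the separated molecules at ωB97M-V/def2-TZVP//B3LYP-D3(BJ)/def2-SVP in the gas phase. The blind forecast of 17.0 kcal/mol for the barrier in electronic energy above the separated molecules at ωB97M-V/def2-TZVP//B3LYP-D3(BJ)/def2-SVP in the gas phase was 2.5 kcal/mol too low. Across the whole step comes a -49.0 kcal/mol reaction energy in electronic energy between the separate, relaxed molecules of the two sides at ωB97M-V/def2-TZVP//B3LYP-D3(BJ)/def2-SVP in the gas phase. Between the partners, the gap from the HOMO of partner A to the LUMO of partner B at B3LYP-D3(BJ)/def2-SVP, 7.9 eV, is larger than the gap from the HOMO of partner B to the LUMO of partner A at B3LYP-D3(BJ)/def2-SVP, 5.2 eV.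

For the new carbon-carbon bond, the optimised structure has a C2-C9 distance of 2.19 Å at the transition state, beside a C2-C9 distance of 1.49 Å at the product end of the path. The blind forecast of 2.20 Å for C2-C9 at the transition state was 0.01 Å too long, which counts as a hit. On the nitrogen side stands an N8-C3 distance of 2.26 Å, beside an N8-C3 distance of 1.44 Å at the product end of the path. The blind forecast of 2.50 Å for N8-C3 at the transition state was 0.24 Å too long.

Electron distribution is the next matter, and the bond orders are of Wiberg's kind, in the IAO basis and the charges are IAO charges, at B3LYP-D3(BJ)/def2-SVP. The bond order of C2-C9 at the transition state, 0.33, and that of N8-C3, 0.29, are about the same. The other ring bonds stand as C2-N1 with a bond order of 1.25 at the transition state, C9-C3 with a bond order of 2.51 and N1-N8 with a bond order of 2.28. As for charge, partner A has given up 0.03 e of charge at the transition state, and partner B has taken up 0.03 e of charge at the transition state. The atom C2 carries -0.28 e on C2 at the reactant end of the path and -0.17 e on C2 at the transition state.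

Along the path the bonds change in one stage. On the progress of each forming bond, C2-C9 has covered 32% of the way to its product bond order at the transition state, and N8-C3 has covered 27% of the way to its product bond order. The two forming bonds have made 29% of their change in bond order on average, and the structure has a synchronicity of 0.91 at the transition state. The blind forecast that the transition state would be early holds: the transition state is early.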